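Question: which bonds change in the step `O=C[C:7]#[N+:6][S-:1].C=CC(=O)[CH:9]=[CH2:3]>>C=CC(=O)[C@@H:9]1[C:7](C=O)=[N:6][S:1][CH2:3]1`, and how high is its barrier?

C7 of `O=C[C:7]#[N+:6][S-:1]` bears a formyl group and is triply bonded to N6, which carries the formal positive charge; S1, bound to N6, ends the chain and carries the formal negative charge. In `C=CC(=O)[CH:9]=[CH2:3]`, a ketone with a vinyl group on each side of its carbonyl carbon, the reacting vinyl group consists of C9, bound directly to the carbonyl carbon, and the methylene end C3. As drawn, from left to right, this step is a 1,3-dipolar cycloaddition of a nitrile sulfide to an alkene.

The reacting atoms of the nitrile sulfide are C7 and S1, the two ends of the chain, with N6 between them; those of the ketone are C9 and C3. The other vinyl group of the ketone holds none of the bonds that change, and it stands on the carbonyl carbon in the product as well. C7-C9 forms, joining the carbon with the formyl group to the carbon next to the ketone carbonyl. S1-C3 forms, joining sulfur to the methylene end. C7-N6 drops to a double bond, and C9-C3 drops to a single bond. The drawn product `C=CC(=O)[C@H:9]1[CH2:3][S:1][N:6]=[C:7]1C=O` carries no formal charge. Its new ring has five members, C9, C7, N6, S1 and C3, and it keeps the sulfur-nitrogen bond of the nitrile sulfide. C7 now bears the formyl group and a double bond to N6, S1 is bound to N6 and C3, and C9 bears a hydrogen, the ketone carbonyl, C7 and C3, which makes it a stereocentre as drawn.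

Gas phase, electronic energies, barriers from the complex of the two partners; the geometries come from B3LYP-D3(BJ)/def2-SVP. The barriers here count from the complex to which the two molecules first bind: at B3LYP-D3(BJ)/def2-SVP it lies 7.4 kcal/mol below them, and from them the barrier would read -2.2 kcal/mol, a negative number. The depth of the complex is no sharp number here: in a double-zeta basis close partners borrow each other's basis functions, and that lowers both the complex and the transition state by a few kcal/mol against the separated molecules. This step's barrier reads 5.2 kcal/mol at B3LYP-D3(BJ)/def2-SVP and 6.9 kcal/mol at ωB97M-V/def2-TZVP, a move by +1.7 kcal/mol. Eight of ten of the 667 steps of its class computed alike show a move between +1.7 kcal/mol and +4.0 kcal/mol, with a median of +2.8 kcal/mol: this step lies at the lower edge of that span. Add the class's median to a barrier at B3LYP-D3(BJ)/def2-SVP: in eight of ten or more of these steps the sum lay within 1.2 kcal/mol of the barrier at ωB97M-V/def2-TZVP; on a next step of the class allow for as much. For this step too the sum came within the allowance: 8.0 kcal/mol, 1.1 kcal/mol from its barrier at ωB97M-V/def2-TZVP; taken as it is, the barrier at B3LYP-D3(BJ)/def2-SVP misses that at ωB97M-V/def2-TZVP by 1.7 kcal/mol; this step is one of the 667 steps counted.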